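How high is the barrier of the step `O=C(c1c(C(OC)=O)c(c([c:7]c1OC)OC[CH:6]=[CH2:3])SC[C@H]1NC(CNC1=O)=O)c1c(O)cc(C)cc1OC>>c1c(C)cc(OC)c(c1O)C(c1c([c:7]2[CH2:3][CH:6]COc2c(SC[C@@H]2C(NCC(=O)N2)=O)c1C(=O)OC)OC)=O`, and how long is the forming bond at its transition state?

In the reactant, C7 is the radical carbon of the aromatic ring. It is flanked by the ring carbon that bears the allyl ether oxygen and the ring carbon that bears a methoxy group. The allyl group runs from that oxygen through a methylene to C6, which is double-bonded to the terminal carbon C3.

This is a six-membered ring closure by an aryl radical on an allyl group. The new bond C3-C7 forms, and C3-C6 turns into a single bond. In the product the unpaired electron stands on C6.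

The forecaster expected a strongly exothermic step and an early transition state with a long forming bond. The ring constraint should pull that bond slightly shorter than in an intermolecular addition. The forecaster reasoned that the tether would add a cost to the addition at C3. It reasoned that the in-plane radical orbital would have to meet C3 at a suitable angle, and that the short oxygen and methylene link would have to fold the alkene over the ring edge. The allyl chain should also lose rotational freedom. The methoxy group beside C7 and the remote ester, ketone and sulfide groups should have little effect on the barrier.

The calculation places C3-C7 at 2.26 Å at the transition state, with C3-C6 of length 1.35 Å at the saddle. Beside these stand C3-C6 at 1.32 Å at the path's reactant end, C3-C6 at 1.48 Å in the path's last minimum and C3-C7 at 1.51 Å at the path's end. The blind guess of 2.30 Å for C3-C7 in the transition state ended up 0.04 Å too long.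

Barriers count from the reactant-side minimum, in gas-phase electronic energy. Both energies and geometries come from a neural network potential named OrbMol v2. The reactant faces an 8.8 kcal/mol barrier. The blind forecast of 7.5 kcal/mol for the barrier turned out 1.3 kcal/mol too low. For the whole step the computation yields a -38.2 kcal/mol reaction energy, between the minima at either end. The path was followed from a single initial conformer. The potential was fitted to ωB97M-V/def2-TZVPD.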